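`CCC[C:9](/[CH:2]=[CH:1]\[CH3:4])=[O:7]>>CCC/[C:9](=[CH:2]/[CH:1]=[CH2:4])[OH:7]`

`O=[N+]([O-])c1ccc([C:9](/[CH:2]=[CH:1]\[CH3:4])=[O:7])cc1>>O=[N+]([O-])c1ccc(/[C:9](=[CH:2]/[CH:1]=[CH2:4])[OH:7])cc1`

Each of the two reactions drawn here, read from left to right, is a [1,5] sigmatropic shift of hydrogen from a methyl group, cis to the carbonyl group, to the oxygen of an enone or enal, giving a dienol.

Same reacting chain in both: the propyl member and the 4-nitrophenyl member each start from an open-chain ketone. C4 is the methyl carbon carrying H4, C1 and C2 are the alkene carbons, C9 is the carbonyl carbon and O7 is its oxygen. In both reactions the H4-C4 bond breaks and the H4-O7 bond forms. Redrawing the rest: C9-O7 drops to a single bond, C1-C2 drops to a single bond, C2-C9 rises to a double bond, and C4-C1 rises to a double bond.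

The one change is the group on C9. In the propyl member it is a straight three-carbon chain. In the 4-nitrophenyl member it is a six-membered carbon ring, attached through one ring carbon, with a nitro group on the ring carbon opposite. Position: directly on C9, an atom with no part in H4-C4 or H4-O7 but with both of its bonds to O7 and C2 changing order. C9 is next to O7, the atom that takes up H4.

Each product is an open-chain dienol with the former H4 on O7 as a hydroxyl group, the varied group still on C9, and C4 as a methylene end.

The numbers compared are barriers at B3LYP-D3(BJ)/def2-SVP in the gas phase; both kinds of energy are computed on one set of geometries, optimised at B3LYP-D3(BJ)/def2-SVP, with the harmonic frequencies from there; for either member a barrier is the height above the reactant at its lowest located minimum; two barriers that lie 1.0 kcal/mol or less apart count as too close to call; for the free energies every molecule counts as an ideal gas at 1 atm and 298.15 K.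

For the propyl member the barrier in electronic energy is 29.1 kcal/mol, for the 4-nitrophenyl member it is 26.9 kcal/mol, a gap of 2.2 kcal/mol with the 4-nitrophenyl member as the lower.

In free energy the barrier is 27.6 kcal/mol for the propyl member and 25.8 kcal/mol for the 4-nitrophenyl member: the 4-nitrophenyl member has the lower barrier, by 1.8 kcal/mol.

The propyl member's barrier moves by -1.5 kcal/mol from electronic energy to free energy, the 4-nitrophenyl member's by -1.1 kcal/mol; with its sign, as the 4-nitrophenyl member's barrier less the propyl member's, the gap reads -2.2 kcal/mol and then -1.8 kcal/mol: a move of 0.4 kcal/mol.

For the 148 pairs counted in this class, which 120 reactions make up, a gap moves by 0.2 kcal/mol in the median where a barrier moves by 1.6 kcal/mol (sizes alone), and by 0.4 kcal/mol or less in eight pairs of ten; taken over the 54 pairs whose gap is called in electronic energy: the same order in free energy in 45, the other order in none, too close to call in 9; this pair is one of those counted.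

Should a further pair of this class come up, the gap in free energy is estimated as the gap in electronic energy, plus or minus 0.4 kcal/mol in eight cases of ten; the barriers themselves move at least twice as far: 1.6 kcal/mol in the median against 0.2 kcal/mol; the 0.4 kcal/mol comes from the spread of the gaps' moves and says nothing of the error of the harmonic treatment.

For this pair the gap's move is 0.4 kcal/mol: within the 0.4 kcal/mol that covers eight cases of ten; the order of the two holds, with the 4-nitrophenyl member the lower in electronic energy as in free energy.

How often such an estimate holds was counted on some computed cases of the class; for further cases it may hold less often.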